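Which bonds have to be made and broken in `[BH3-:5][NH3+:7].c1ccc(/[N:8]=[CH:2]/C2CC2)cc1>>[BH2:5][NH2:7].c1ccc([NH:8][CH2:2]C2CC2)cc1`? Two bonds form, H7-N8 and H5-C2. Two bonds break, H7-N7 and B5-H5. In the same step C2-N8 drops to a single bond.

As drawn, from left to right, this step is a transfer of two hydrogens from an amine borane to an imine.

What, then, is the molecule that gives up the two hydrogens? It is the amine borane `[BH3-:5][NH3+:7]`, a boron atom B5 joined by a single bond to a nitrogen atom N7. As drawn it bears a formal negative charge on B5 and a formal positive charge on N7. Each of these two atoms carries three hydrogens. H5 is one of the three on B5, and H7 is one of the three on N7.

What takes them up? It is the imine `[CH:2](=[N:8]\c1ccccc1)/C1CC1`, whose double bond joins the carbon C2 to the nitrogen N8. Neither of these two atoms has a formal charge as drawn.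

Which groups stand on the reacting atoms of the imine? N8 carries a phenyl ring directly and has no hydrogen of its own. C2 carries a cyclopropyl group and one hydrogen. The cyclopropyl ring has three carbons, and the phenyl ring has six.

Where does each hydrogen go? H5 leaves the boron atom B5 and ends on the carbon C2. H7 leaves the nitrogen N7 and ends on the nitrogen N8. Each atom of the imine's double bond thus receives one hydrogen, one of them from boron and the other from nitrogen.

What stands at the end of the step? One product is `[BH2:5][NH2:7]`, where B5 and N7 keep two hydrogens each and the formal charges of the drawing are gone. The other is the amine `c1ccc([NH:8][CH2:2]C2CC2)cc1`. In it N8 carries the phenyl ring, the former H7 and C2, while C2 carries the former H5, its own hydrogen and the cyclopropyl group.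

A path was followed from the saddle point down to both ends. How far have the four bonds H7-N8, H5-C2, H7-N7 and B5-H5 come at that saddle point, and where does this step stand among its like?

Counted from the complex of the two partners, the energies are electronic, at B3LYP-D3(BJ)/def2-SVP in the gas phase; how far a bond has come is measured by the share made of its change in Wiberg bond order from end to end of the path. The barrier comes to 13.6 kcal/mol, the reaction energy to -23.1 kcal/mol. The saddle point in numbers: H7-N8 1.39 Å (bond order 0.36), H5-C2 1.46 Å (bond order 0.38), H7-N7 1.20 Å (bond order 0.55) and B5-H5 1.36 Å (bond order 0.55). There the four forming and breaking bonds have come 39% of their way on the mean; in its class, 36 steps computed alike, the median is 38% and eight of ten lie between 36% and 41%: this step lies inside that span. These steps split at their median reaction energy, -19.1 kcal/mol: the more downhill half has its saddle points at a median of 38%, the other half at 38%: within a point of each other: in this class the two halves do not part; this step is of the more downhill half. Beside two other classes computed alike, from the most downhill on, each with its median reaction energy and the median of how far the bonds have come at its saddle points: 158 steps of the kind a 1,3-dipolar cycloaddition of an azimine to an alkyne: -51.5 kcal/mol, 30%; this step's own class, 36 steps: -19.1 kcal/mol, 38%; 382 steps of the kind an azide-tetrazole ring closure: +0.9 kcal/mol, 36%. A next step of this step's class has 3 points to allow for around the class's median: eight of ten or more of its steps keep within that. At the more reliable ωB97M-V/def2-TZVP the median reaction energy for the azide-tetrazole ring closure would be about -5 kcal/mol in place of +0.9 kcal/mol, so over half of the steps counted for it are downhill, not uphill.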